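`[C@@H]1(C(=O)N(CC(=O)O)CCC1)[NH2+:10][C@:2](OC(C)(C)C)([O-:3])Oc1ccccc1.c1cc[c:8](=[O:5])[nH:4]c1`

How does the pyridone take H10 from N10 of the substrate while giving H4 to O3, and how large is the barrier?

The step as drawn is `[C@@H]1(C(=O)N(CC(=O)O)CCC1)[NH2+:10][C@:2](OC(C)(C)C)([O-:3])Oc1ccccc1.c1cc[c:8](=[O:5])[nH:4]c1>>c1ccccc1O[C@:2]([NH:10][C@H]1C(N(CCC1)CC(O)=O)=O)([OH:3])OC(C)(C)C.[c:8]1([n:4]cccc1)[OH:5]`. The step is a proton relay by way of 2-pyridone that turns a zwitterionic tetrahedral adduct into the neutral form.

Two bonds form, O3-H4 and H10-O5, and two break, N10-H10 and N4-H4. Thus H4 leaves N4 for O3, and H10 leaves N10 for O5. In the substrate, C2 carries a tert-butoxy group, a phenoxy group, O3 with its formal negative charge, and N10 with its formal positive charge. N10 is also bonded to a carbon of a six-membered ring, next to the ring's carbonyl group. In the pyridone, N4 bears H4 and is bonded to C8, which bears O5 as a carbonyl oxygen. The products carry no formal charges: O3 bears the former H4, O5 bears the former H10, and N4 bears no hydrogen.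

What are the lengths of the two bonds that break? The reacting partners show N10-H10 at 1.05 Å at the reactant end and an N4-H4 distance of 1.05 Å in the path's first minimum. What has become of them at the transition state? N10-H10 in the transition structure, 1.21 Å, is shorter than N4-H4, 1.30 Å. And the two bonds that form? H10-O5 at the saddle, 1.29 Å, is longer than O3-H4, 1.18 Å. The products have O3-H4 of length 1.00 Å at the path's product end and an H10-O5 distance of 1.00 Å at the path's product end.

How do the bonds around each hydrogen compare in order? Bond orders are Wiberg values, computed with GFN2-xTB. Around H10, the saddle point shows an N10-H10 bond order of 0.53 at the saddle point beside an H10-O5 bond order of 0.35. Around H4, it shows an N4-H4 bond order of 0.40 beside an O3-H4 bond order of 0.47. The bonds from the two oxygens to their carbons are C2-O3 and O5-C8; what are their orders in this structure? The computation shows a C2-O3 bond order of 1.13 and an O5-C8 bond order of 1.33.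

That leaves the energy: what is the barrier, and where does the step finish? The source of geometries and energies is OrbMol v2 (a neural network potential). The measure is gas-phase free energy (low modes after Grimme, 298 K, 1 atm), from the path's first minimum, unless noted; at the reactant end the molecules form one complex. The step has a barrier of 1.4 kcal/mol. Its balance is a reaction energy of -1.5 kcal/mol, from the first minimum to the last, the products staying together as one complex. The path was traced from a single starting conformer. The potential stands in for ωB97M-V/def2-TZVPD. The energy of the saddle point was lowered by three tenths of a kcal/mol, a correction fitted to DFT on steps of this kind.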